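Let us begin with the forecaster's view of this case. It could see the structures, the bonds that change, the level and the medium. What could it not see? Any number from the calculation: no energy, no length, no charge. Here is the step as drawn: `C/[C:8]([N:2]=[N+:1]=[N-:5])=[N:9]\c1ccc(-c2ccncc2)cc1>>C[c:8]1[n:2][n:1][n:5][n:9]1-c1ccc(-c2ccncc2)cc1`.

As drawn, from left to right, this step is an azide-tetrazole ring closure.

Read the left side with me. C8 carries a methyl group, a double bond to N9 and the azide chain, whose atoms run N2, N1, N5. N9 bears a benzene ring, and that ring carries a pyridine ring. Now look at the right side. The product holds a five-membered ring of one carbon and four nitrogens. Which bond is new? N9-N5 forms, and that closes the ring.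

What would you have expected from these structures alone? The forecaster reasoned that the lone pair on N9 would swing onto N5 while the electrons of the azide and the imine reorganized into the ring. The forecaster thought the cost would lie in geometry: the azide would have to bend from its linear shape, and the imine would have to twist slightly out of conjugation with the aryl ring. The forecaster argued that the pyridyl-bearing aryl group would draw on the lone pair of N9 and make it a weaker nucleophile, which would raise the barrier somewhat. The methyl group on C8 was thought to matter little. The forecaster expected the new bond at the saddle point to be well beyond its final length in the ring, yet clearly contracted from the open reactant. The forecaster concluded that such a distance would mean a roughly intermediate degree of bond formation, and that the transition state would be central.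

Now to the calculation, and you start with the height of the climb. The level is ωB97M-V/def2-TZVP//B3LYP-D3(BJ)/def2-SVP in the gas phase and the energies are given in electronic energy, unless something else is named; a barrier is counted from the minimum at the reactant end of the path. The calculation gives a barrier in electronic energy above the minimum at the reactant end of the path at ωB97M-V/def2-TZVP//B3LYP-D3(BJ)/def2-SVP in the gas phase that comes to 15.0 kcal/mol. The blind forecast of 18.0 kcal/mol for the barrier in electronic energy above the minimum at the reactant end of the path at ωB97M-V/def2-TZVP//B3LYP-D3(BJ)/def2-SVP in the gas phase came out 3.0 kcal/mol too high. The path has a single stage. For the step as a whole you get a reaction energy of -17.3 kcal/mol in electronic energy between the minima at the two ends of the path at ωB97M-V/def2-TZVP//B3LYP-D3(BJ)/def2-SVP in the gas phase.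

What about the new bond? In the closed ring you find N9-N5 measuring 1.36 Å at the product end of the path. The optimised saddle point has N9-N5 measuring 2.16 Å at the transition state. The forecast of 2.00 Å for N9-N5 came out 0.16 Å too short.

Next, the electrons. The bond orders are of Wiberg's kind, in the IAO basis and the charges are IAO charges, at B3LYP-D3(BJ)/def2-SVP. What do the two atoms that meet carry? N9 has -0.32 e on N9 at the reactant end of the path, then -0.24 e on N9 at the transition state. N5 has -0.11 e on N5 at the reactant end of the path, then -0.06 e on N5 at the transition state.

And the bonds themselves? Around the ring you can read an N9-N5 bond order of 0.33 and a C8-N2 bond order of 1.15. Beside these stand an N9-C8 bond order of 1.67 and an N1-N5 bond order of 2.21. N9-N5 stands at 25% of its change in bond order. The blind forecast that the transition state would be central does not hold: the saddle point is early.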